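In `CC(C)C[C:4]1=[CH:5][CH2:1]N(C)[CH2:6]1>>CC(C)C[c:4]1[cH:5][cH:1]n(C)[cH:6]1.[H][H]`, the bonds to be made and broken are these: H1-H6 forms, C1-H1 breaks and C6-H6 breaks. As drawn, from left to right, this step is a loss of dihydrogen from a five-membered ring (a 1,4-elimination across the ring). The reactant is a five-membered ring of one nitrogen and four carbons, and it holds one carbon-carbon double bond, C5-C4. The ring nitrogen carries a methyl group and is bonded to C1 and C6, the two carbons that give up hydrogen. Both are methylene carbons in the reactant: C1 bears H1 and another hydrogen, and C6 bears H6 and another hydrogen. C1 is bonded to C5, and C6 is bonded to C4. C5 bears one hydrogen. C4 bears none; it carries the isobutyl group, a methylene joined to a carbon with two methyl groups. The two departing hydrogens, H1 and H6, stand on the two ring carbons bonded to nitrogen, and they leave as one molecule of dihydrogen, the other product. Neither C4 nor C5 gains or loses an atom in this step, and the isobutyl group and the methyl group on nitrogen stay as drawn. In the same step, C1-C5 rises to a double bond, C4-C6 rises to a double bond, and C5-C4 drops to a single bond. The organic product is a pyrrole, with two double bonds in its ring, and C1 and C6 now bear one hydrogen each. On geometries from B3LYP-D3(BJ)/def2-SVP throughout: electronic energies in the gas phase, with barriers from the reactant at its lowest located minimum. The barrier of this step: 47.6 kcal/mol at B3LYP/def2-SVP; 45.6 kcal/mol at B3LYP-D3(BJ)/def2-SVP; the move, -2.0 kcal/mol. Over 149 steps of the class, computed alike, that change has a median of -1.5 kcal/mol; its middle eight tenths run from -2.1 kcal/mol to -0.9 kcal/mol: this step lies inside that span. The barrier at B3LYP/def2-SVP with the class's median added came within 0.6 kcal/mol of the barrier at B3LYP-D3(BJ)/def2-SVP in eight of ten or more of these steps: allow for as much on a next step of the class. Held against this step: the sum, 46.1 kcal/mol, lies 0.5 kcal/mol from the barrier at B3LYP-D3(BJ)/def2-SVP, 45.6 kcal/mol: inside the allowance.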